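`C[C@@:1]1([N:9]=[C:2]=O)O[NH:6]1`

On seeing the structures, the forecaster thought of a ring expansion: a three-membered ring was expected to open and a five-membered ring to close. The forecaster pictured N6 as the attacking atom and C2 as the atom attacked. The small ring was thought to have a weakened N6-C1 bond, so its cleavage should come cheaply. The forecaster reasoned that the two heteroatoms on C2 pull electron density away from it, so that even a weak attacker would add readily. The forecaster argued that the tether would set the geometry up nearly in the reactant. The product was expected to be much the more stable side. From that driving force the forecaster inferred an early transition state, in which N6-C1 would be only somewhat stretched and N6-C2 would still be long. The barrier should then be moderate, in the forecaster's view.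

Now what I can read off the drawing myself. The reactant is `C[C@@:1]1([N:9]=[C:2]=O)O[NH:6]1`. C1 carries a methyl group, sits in a three-membered ring with the ring oxygen and N6, and holds N9, which is double-bonded to C2 of the isocyanate group. The product is `C[c:1]1o[nH:6][c:2](=O)[n:9]1`, a five-membered ring made of C1, the oxygen, N6, C2 and N9. Comparing the two drawings, N6-C1 breaks and N6-C2 forms. The oxygen is bonded to C1 and to N6 on both sides. The reacting atoms C1, N9, C2 and N6 make a ring of four atoms at the saddle point.

Geometry next. For the two bonds to N6 the calculation gives 1.75 Å for N6-C1 and 1.80 Å for N6-C2 at the transition state.

A note to self on terms: by bond order is meant the Wiberg bond order in the IAO basis, by charge the IAO charge, at B3LYP-D3(BJ)/def2-SVP on the data set's geometries. At the saddle point the calculation gives a bond order of 0.47 for N6-C1 at the transition state and a bond order of 0.54 for N6-C2. On how much of its change each has made: N6-C1 has made 53% of its change in bond order, and N6-C2 has made 49% of its change in bond order. The average is worth writing down too: on average the two forming and breaking bonds stand at 51% of their change in bond order. The two bonds through N9 get a bond order of 1.28 for C1-N9 and a bond order of 1.38 for C2-N9. For the charges the calculation gives 0.50 e on C1, 0.53 e on C2 and -0.30 e on N6.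

Then the energies, and the convention comes with them: unless something else is named, an energy here is an electronic energy at B3LYP-D3/TZVP in the gas phase, and a barrier is counted from the reactant as the data set optimised it on its own. The energies are the RGD1 data set's own, at B3LYP-D3/TZVP; the set assigned the saddle point to this reaction with a trained classifier and reports no path followed from it at a DFT level; bond orders and charges are ours, at B3LYP-D3(BJ)/def2-SVP on the data set's geometries. The data set lists this step in the opposite direction: the side told here as the reactant is the one that it lists as the product, and the barrier told here is counted from the data set's own energies of the saddle point and of that side.

For the height of the saddle point the calculation gives a barrier of 46.0 kcal/mol in electronic energy at B3LYP-D3/TZVP in the gas phase (above the reactant as the data set optimised it on its own). Between the two sides it gives a reaction energy of -25.7 kcal/mol in electronic energy at B3LYP-D3/TZVP in the gas phase (between the molecules of the two sides, each as the data set optimised it on its own). For the way back it gives a reverse barrier of 71.7 kcal/mol in electronic energy at B3LYP-D3/TZVP in the gas phase (above the product as the data set optimised it on its own).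

Now item by item, for my own calibration. On the breaking bond: the blind forecast of 1.85 Å for N6-C1 at the transition state is 0.10 Å longer than the calculated value and counts as a hit. On the forming bond: the forecast of 2.05 Å for N6-C2 is 0.25 Å longer than the calculated value. On the position of the saddle point: the blind forecast that the transition state would be early does not hold: the saddle point is central. On the barrier: the blind forecast of 24.0 kcal/mol for the barrier in electronic energy at B3LYP-D3/TZVP in the gas phase (above the reactant as the data set optimised it on its own) lies 22.0 kcal/mol under the calculated value.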